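What could the forecaster see? It had two structures, the bonds that change, the level, the medium and what was asked; it saw no number of the calculation. Two molecules meet here: partner A is `[NH:5]=[O:1]`, which bears O1 and N5, and partner B is `CNC(C)C[OH:8]`, which bears O8 and H8. O8 carries H8 as a hydroxyl group, and N5 is double-bonded to O1. In one step N5-O8 forms, O1-H8 forms, O8-H8 breaks and N5-O1 drops to a single bond, with the reacting atoms forming a ring of four atoms at the transition state.

The forecaster pictured O8 attacking N5 in the motion that hands H8 to O1. It reasoned that the proton would have to move along a bent path between the two oxygens with no second molecule to relay it. The forecaster judged that this would make the addition costly. It thought that the electrophilic nitrogen would keep the barrier from going further up. The forecaster expected N5-O8 to stand partly formed and still long at the transition state. It expected the proton to sit roughly between the two oxygens. The forecaster reasoned that both bond-forming events would have come a comparable distance. It concluded that the transition state would be central.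

What has to be checked, then? Does the path need an intermediate? The path runs in one stage, and its saddle point has a single imaginary frequency of 1858i cm-1. What moves in that mode? Of the stretching of the three forming and breaking bonds in the imaginary mode, O1-H8 makes up 51%, and of the stretching of the three forming and breaking bonds in the imaginary mode, O8-H8 makes up 48%. The new bond between the heavy atoms comes next: of the stretching of the three forming and breaking bonds in the imaginary mode, N5-O8 makes up 0%.

How long is that bond at the saddle point? The optimised structure has N5-O8 at 1.69 Å at the transition state; the forecast of 1.80 Å for N5-O8 is 0.11 Å longer than the calculated value and counts as a hit. And the proton's new bond? Here the structure has O1-H8 at 1.30 Å. The forecast of 1.28 Å for O1-H8 is 0.02 Å shorter than the calculated value and counts as a hit. The bond it leaves needs a look too: O8-H8 at the transition state, 1.20 Å, is shorter than O1-H8, 1.30 Å. The ends of the path give the yardstick, with N5-O8 at 1.40 Å at the product end of the path and O1-H8 at 0.98 Å, and with O8-H8 at 0.97 Å at the reactant end of the path.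

Lengths call for a second measure, and here the bond orders are of Wiberg's kind, in the IAO basis and the charges are IAO charges, at B3LYP-D3(BJ)/def2-SVP. The saddle point carries a bond order of 0.71 for N5-O8 at the transition state, a bond order of 0.38 for O1-H8 and a bond order of 0.48 for O8-H8. The bond between N5 and O1 stands at a bond order of 1.22 for N5-O1. What do these mean against the two ends of the path? N5-O8 has made 70% of its change in bond order, O1-H8 has made 44% of its change in bond order, and O8-H8 has made 46% of its change in bond order. By this measure the two forming bonds are less evenly advanced than the forecaster expected, with N5-O8 ahead of O1-H8. On average the three forming and breaking bonds stand at 53% of their change in bond order. On the look of the transition state, the blind forecast that the transition state would be central holds: the transition state is central.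

Where has the charge gone? Partner A has taken up 0.26 e of charge at the transition state, and partner B has given up 0.26 e of charge at the transition state. For O1 the calculation has O1 with a charge of -0.21 e at the reactant end of the path and O1 with a charge of -0.49 e at the transition state. For O8 the pair is O8 with a charge of -0.53 e at the reactant end of the path and O8 with a charge of -0.33 e at the transition state. Which frontier orbitals face each other across the narrow gap? The gap from the HOMO of partner B to the LUMO of partner A at B3LYP-D3(BJ)/def2-SVP, 3.0 eV, is smaller than the gap from the HOMO of partner A to the LUMO of partner B at B3LYP-D3(BJ)/def2-SVP, 7.7 eV.

That leaves the cost, and the energies need a convention: the level is ωB97M-V/def2-TZVP//B3LYP-D3(BJ)/def2-SVP in the gas phase and the energies are given in electronic energy, unless something else is named; a barrier is counted from the complex of the two partners. What does it take to bend each partner into its shape at the saddle point? The electronic distortion energy of partner A at B3LYP-D3(BJ)/def2-SVP in the gas phase, 13.6 kcal/mol, is smaller than that of partner B, 28.6 kcal/mol. How do the parts of the cost combine? The 13.6 kcal/mol of electronic energy to distort partner A, the 28.6 kcal/mol of electronic energy to distort partner B and the electronic interaction energy of -3.1 kcal/mol between them add up to the barrier of 39.1 kcal/mol in electronic energy above the separated molecules at B3LYP-D3(BJ)/def2-SVP in the gas phase. The height that remains to be asked for is a barrier of 45.4 kcal/mol in electronic energy above the complex of the two partners at ωB97M-V/def2-TZVP//B3LYP-D3(BJ)/def2-SVP in the gas phase. The blind forecast of 33.0 kcal/mol for the barrier in electronic energy above the complex of the two partners at ωB97M-V/def2-TZVP//B3LYP-D3(BJ)/def2-SVP in the gas phase lies 12.4 kcal/mol under the calculated value.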